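`CC[c:5]1[n:4][n:9](C)[c:2](=O)[o:3]1`

An ethyl group on C5, a methyl group on N9 and a carbonyl oxygen on C2 are what the drawing puts at the reacting atoms: `CC[c:5]1[n:4][n:9](C)[c:2](=O)[o:3]1>>CC[C:5]#[N+:4][N-:9]C.O=[C:2]=[O:3]`. As drawn, from left to right, this step is a loss of carbon dioxide from a 1,3,4-oxadiazol-2(3H)-one to a nitrile imine. The starting molecule is a five-membered ring of C5, N4, N9, C2 and O3. O3 links C2 to C5, and N9 links N4 to C2, while N4 carries no group of its own. Two ring bonds break, C5-O3 and N9-C2. C2 leaves with O3 and the carbonyl oxygen as carbon dioxide, `O=[C:2]=[O:3]`, where C2-O3 is drawn as a double bond. The other product, `CC[C:5]#[N+:4][N-:9]C`, is an open chain of C5, N4 and N9, with C5-N4 drawn as a triple bond, a formal positive charge on N4 and a formal negative charge on N9. Every structure stays as optimised in the gas phase; a solvent model changes the energy alone; barriers are told in electronic energy, at B3LYP-D3(BJ)/def2-SVP; as its zero a barrier has the reactant at its lowest located minimum. In the gas phase this step's barrier is 54.2 kcal/mol; in a conductor-like polarizable continuum model of acetonitrile it is 49.2 kcal/mol, a shift of -5.0 kcal/mol with the change of medium. In the class as counted, 111 steps, the barrier shifts by a median of -4.0 kcal/mol, in eight of ten steps by -5.4 kcal/mol to -2.7 kcal/mol; this step belongs to those counted and lies within that span. For a further step that belongs to this class, its barrier in the gas phase less 4.0 kcal/mol stands for the one in the conductor-like model of acetonitrile, plus or minus 1.4 kcal/mol (so far does the span reach from its median); that margin is on the change of medium alone. Taking this step as the case, 54.2 kcal/mol less 4.0 kcal/mol is 50.2 kcal/mol; in the conductor-like model of acetonitrile the calculation finds 49.2 kcal/mol, and that leaves 1.0 kcal/mol, inside the margin; without the 4.0 kcal/mol of the rule the gap is 5.0 kcal/mol.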